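`O=[C:7]([N:5]=[N+:4]=[N-:8])[CH2:2]C1OCCO1>>[N:8]#[N:4].O=[C:7]=[N:5][CH2:2]C1OCCO1`

`CC(=O)OC[CH2:2][C:7](=O)[N:5]=[N+:4]=[N-:8]>>CC(=O)OC[CH2:2][N:5]=[C:7]=O.[N:4]#[N:8]`

Taken from left to right as drawn, the one reaction is a Curtius rearrangement and so is the other.

One change separates the two structures: the group on C2. In the 1,3-dioxolan-2-yl member it is a five-membered ring with two oxygens, bonded to C2 through the ring carbon between them; in the acetoxymethyl member it is a methylene carbon carrying the acetate oxygen. Left-hand side, each member: a single acyl azide, with C7 bonded to C2, to its carbonyl oxygen and to the chain N5, N4, N8. Right-hand side, each member: two molecules, dinitrogen made of N4 and N8, and an isocyanate in which N5 stands between C2 and C7. The bond changes are the same in both members. Gone on the right: C2-C7 and N5-N4. New on the right: C2-N5. C7-N5 rises to a double bond, and N4-N8, a double bond on the left, is the triple bond of dinitrogen. The changed group sits directly on C2, and C2 is one of the atoms whose bonds change: on the left it links the group to C7, on the right to N5. The group ends up in the isocyanate.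

What is compared throughout is the reaction energy at B3LYP-D3(BJ)/def2-SVP in the gas phase; either member's reaction energy is a difference between the separate, relaxed molecules of the two sides: right-hand side less left-hand side; structures are not part of the comparison: reactants and products are those of B3LYP-D3(BJ)/def2-SVP, and so are the harmonic frequencies; lower means further towards the negative; at 1.0 kcal/mol or less apart, two reaction energies are too close to call; the conditions behind a free energy are an ideal gas at 1 atm for each molecule, and 298.15 K; both reactions split one molecule into two; the entropy gained with the new free motion enters only the free energy, with a minus sign.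

For the reaction energy in electronic energy the calculation returns -45.8 kcal/mol for the 1,3-dioxolan-2-yl member and -44.5 kcal/mol for the acetoxymethyl member: a difference of 1.3 kcal/mol, and the 1,3-dioxolan-2-yl member lies lower.

The 1,3-dioxolan-2-yl member's reaction energy in free energy amounts to -57.6 kcal/mol, the acetoxymethyl member's to -56.4 kcal/mol, so that the 1,3-dioxolan-2-yl member lies 1.2 kcal/mol lower.

The acetoxymethyl member's reaction energy less the 1,3-dioxolan-2-yl member's equals the energy of an exchange on paper, in which the acetoxymethyl member's reaction runs forwards and the 1,3-dioxolan-2-yl member's backwards.

The shifts from electronic energy to free energy are -11.8 kcal/mol (the 1,3-dioxolan-2-yl member) and -11.9 kcal/mol (the acetoxymethyl member): the difference goes from +1.3 kcal/mol to +1.2 kcal/mol, a change of 0.1 kcal/mol.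

From 203 reactions of this class 297 pairs were formed and counted: 0.4 kcal/mol is the median size of a difference's change, 12.7 kcal/mol that of a reaction energy's shift; in eight pairs out of ten the change is 0.8 kcal/mol or less; a lower member can be named in electronic energy in 148 pairs: in free energy the same member is lower in 126, the other in none, and the call is too close in 22; that count includes this pair.

In the case of one more pair from this class, estimate the difference in free energy by the one in electronic energy; eight times out of ten the two lie within 0.8 kcal/mol; the ranking is kept in 126 of 148 ranked pairs; for a single reaction energy the median shift is 12.7 kcal/mol, two times the difference's 0.4 kcal/mol or more; what is measured is the change of the kind of energy, not the error of the harmonic treatment.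

Held against that rule, this pair's difference changes by 0.1 kcal/mol, within the rule's 0.8 kcal/mol; the ranking is the same both times: the 1,3-dioxolan-2-yl member lies lower in electronic energy and in free energy.

How often such an estimate holds was counted on some computed cases of the class; for further cases it may hold less often.

On the same geometries the more reliable ωB97M-V/def2-TZVP gives electronic reaction energies of -55.1 kcal/mol for the 1,3-dioxolan-2-yl member and -53.3 kcal/mol for the acetoxymethyl member.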